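Question: what takes place, bond by bond, along the path of the reaction `[CH2:9]=[S+:6][O-:2].C[C:1](C)=[CH:3]c1ncco1>>C[C:1]1(C)[CH2:9][S:6][O:2][C@@H:3]1c1ncco1`?

Answer. The left-hand partner, `[CH2:9]=[S+:6][O-:2]`, is a chain of three atoms: S6 stands in the middle, with the methylene carbon C9 on one side and O2 on the other. S6 bears the formal positive charge and O2 the formal negative charge. The right-hand partner, `C[C:1](C)=[CH:3]c1ncco1`, has one carbon-carbon double bond outside its ring, C1-C3. C1 carries two methyl groups and no hydrogen. C3 carries one hydrogen and a five-membered ring that holds one nitrogen and one oxygen; that ring is joined to C3 through the carbon lying between those two atoms. In the product, `C[C:1]1(C)[CH2:9][S:6][O:2][C@@H:3]1c1ncco1`, the two methyl groups remain on C1 and the same ring remains on C3.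

Reading the two sides against each other, two bonds form: C9-C1 and O2-C3. C9-S6 drops to a single bond, and C1-C3 drops to a single bond. The ends of the chain, C9 and O2, are now tied to C1 and C3, so C1, C9, S6, O2 and C3 make up a new five-membered ring. As drawn, from left to right, this step is a 1,3-dipolar cycloaddition of a sulfine (a thiocarbonyl oxide) to an alkene.

For the energies along the path, unless something else is named, an energy here is an electronic energy at B3LYP-D3(BJ)/def2-SVP in the gas phase, and a barrier is counted from the complex of the two partners. For the bonds, the bond orders are of Wiberg's kind, in the IAO basis. The pairs to look at are C9 with C1 and O2 with C3. 1% into the stretch of the path in which the bonds change, the electronic energy at B3LYP-D3(BJ)/def2-SVP in the gas phase stands at 8.1 kcal/mol above the complex of the two partners; C9-C1 is 2.63 Å long (bond order 0.06), O2-C3 is 2.68 Å long (0.04).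

Where does the transition state lie? The transition state lies at 34% of the stretch of the path in which the bonds change. Is it an early or a late one? Judged by how far the bond changes have come, the transition state is early. How high is the barrier? The calculation gives a barrier of 17.2 kcal/mol in electronic energy above the complex of the two partners at B3LYP-D3(BJ)/def2-SVP in the gas phase. Beside it stands a barrier of 26.6 kcal/mol in electronic energy above the complex of the two partners at ωB97M-V/def2-TZVP//B3LYP-D3(BJ)/def2-SVP in the gas phase.

Which of the two new bonds has come further at the transition state? At the transition state, O2-C3 is less advanced than C9-C1. Do C9-C1 and O2-C3 change together or one after the other? Along the path C9-C1 changes before O2-C3. At what places on the path does each reach the midpoint of its change? C9-C1 reaches half of its change at 35% of the stretch of the path in which the bonds change, and O2-C3 reaches half of its change at 66% of that stretch. In how many stages does the path run? The path runs in one stage.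

The pair to look at now is O2 with C3. 76% into the stretch of the path in which the bonds change, the electronic energy at B3LYP-D3(BJ)/def2-SVP in the gas phase stands at 1.6 kcal/mol above the complex of the two partners; C9-C1 is 1.58 Å long (bond order 0.92), O2-C3 is 2.02 Å long (0.59). At 76% of that stretch the path is not yet at its end: the energy there lies 31.0 kcal/mol above the minimum at the product end of the path. The step comes out with a -29.4 kcal/mol reaction energy in electronic energy between the minima at the two ends of the path at B3LYP-D3(BJ)/def2-SVP in the gas phase. A basis as small as def2-SVP describes oxidised sulfur poorly. With the geometries unchanged, a better level, ωB97M-V/def2-TZVP, gives this step a reaction energy of -25.0 kcal/mol.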